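`CC(C)(C)Cc1nc2cc([S:9](=O)(=O)[CH:6]3[CH2:4][CH2:7][N:1]([C:3](=O)[CH3:2])[CH2:8][CH2:5]3)ccc2n1CC1CC1`

On both sides of this step every bond stays in place: the benzimidazole keeps its cyclopropylmethyl and neopentyl groups, the sulfonyl still joins that ring system to C6, and the acetyl group still sits on N1.

`CC(C)(C)Cc1nc2cc([S:9](=O)(=O)[CH:6]3[CH2:4][CH2:7][N:1]([C:3](=O)[CH3:2])[CH2:8][CH2:5]3)ccc2n1CC1CC1`

The step is a piperidine ring passing out of its chair. The atoms that move are C8, C5, C6, C4, C7 and N1, which make up the whole piperidine ring, with S9 on C6 and C3 on N1 at opposite ends of it. A neural network potential named OrbMol v2 yielded the energies and structures.

The forecaster, with only the drawing and the motion to go on, began from an ordinary saturated ring, where leaving the chair costs torsional strain and the top of the climb has several bonds almost eclipsed. The forecaster took the twist-boat for a real minimum well above the chair, with some eclipsing kept and a little cross-ring crowding gained. The acetyl group held N1 flat, and the forecaster reasoned that this eased the torsional cost around C7-N1 and C8-N1, putting both energies a little under those of an all-carbon ring. That relief was judged modest, as the amide had to stay planar while strain built along C7 and C8. The sulfonyl on C6 was pictured settling into a roomy pseudo-equatorial place in the twist-boat at little penalty, its long bonds keeping crowding towards N1 slight. The benzimidazole and its alkyl groups were counted as spectators, and the forecaster drew both estimates from these reasons.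

In the chair, S9 on C6 is equatorial. A chair lies at the start and a twist-boat at the end. Counting starts at the starting minimum, in gas-phase electronic energy. The path from the chair crosses a saddle point 7.6 kcal/mol above the start. One initial conformer stands behind the barrier. The guess for the barrier, 10.3 kcal/mol, ended up 2.7 kcal/mol too high.

Look next at the end of the ring that carries the acetyl group, where N1 joins C7 and C8. The total of the bond angles around N1 moves from about 360° through 360° at the top of the barrier to about 360°. The tilt about C3-N1, counted from flat, is about 0° at the top of the barrier.

Now take the end of the path, with the chair kept as the zero. The second minimum sits 4.5 kcal/mol above the first. The same path gives 3.1 kcal/mol for the reverse step. On end minus start the forecaster offered 5.0 kcal/mol, which is 0.5 kcal/mol too high. A word on the origin of these energies. The potential stands in for ωB97M-V/def2-TZVPD. Keep your sketch to the chair and the twist-boat. The inverted chair lies beyond this step and was left out.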